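Which bonds have to be made and which are lost in the step `Br[C:2]([CH:4]=[CH2:9])=[CH2:7].CC(C)[CH:5]=[O:8]>>CC(C)[C@H:5]1[CH2:9][CH:4]=[C:2](Br)[CH2:7][O:8]1`?

The step drawn here, read from left to right, is a hetero-Diels-Alder reaction of a diene with a heterodienophile.

C9-C5 and C7-O8 have to be made: these are the two new bonds that join the two molecules. Three drawn double bonds are lost. C9-C4 drops to a single bond, C2-C7 drops to a single bond, and C5-O8 drops to a single bond. C4-C2 rises to a double bond, the one double bond of the product. The diene is an open chain of four carbons, C7, C2, C4 and C9, with a bromine atom on C2 and one hydrogen on C4, while C7 and C9 are its two methylene ends. The heterodienophile is isobutyraldehyde, whose carbonyl carbon C5 carries an isopropyl group and one hydrogen, with O8 as its carbonyl oxygen. The product is a dihydropyran, a six-membered cyclic ether whose ring holds O8 and the five carbons C5, C9, C4, C2 and C7. C5 is a stereocentre in it, drawn with one configuration, and the bromine stands on C2, a ring carbon of the double bond.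

The energies are electronic, in the gas phase; the two levels differ in how the energy is computed, not in the structures: the geometries are those of B3LYP-D3(BJ)/def2-SVP; a reaction energy is the difference between the separate, relaxed molecules of the two sides.

At B3LYP-D3(BJ)/def2-SVP this step's reaction energy is -27.4 kcal/mol; at B3LYP-D3(BJ)/def2-TZVP it is -20.7 kcal/mol; that is a shift of +6.7 kcal/mol.

For this class (648 counted steps), the same change of level shifts the reaction energy by +6.6 kcal/mol in the median, by +4.2 kcal/mol to +7.8 kcal/mol in eight of ten; this step is among those counted and lies inside that span.

With a further step of this class in hand, the class's rule gives that step's reaction energy at B3LYP-D3(BJ)/def2-TZVP as the one at B3LYP-D3(BJ)/def2-SVP plus 6.6 kcal/mol, with a margin of 2.4 kcal/mol, as far as that span reaches from the median; the margin is on the shift between the two levels alone, not on how accurate either level is.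

Applied to this step, the rule turns -27.4 kcal/mol into -20.8 kcal/mol (plus 6.6 kcal/mol); the value computed at B3LYP-D3(BJ)/def2-TZVP is -20.7 kcal/mol, a gap of 0.1 kcal/mol, inside the margin. This step's reaction energy is better taken from ωB97M-V/def2-TZVP, which on the same geometries gives -28.1 kcal/mol.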